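The bonds to be made and altered are labelled in the reaction as drawn: `COC(=O)[c:5]1o[cH:6][cH:7][cH:9]1.C[N:4]=[O:8]>>COC(=O)[C@:5]12O[C@H:6]([CH:7]=[CH:9]1)[O:8][N:4]2C`. As drawn, from left to right, this step is a hetero-Diels-Alder reaction of a diene with a heterodienophile. Two bonds have to be made, C5-N4 and C6-O8; four others change order, and no bond breaks outright. The diene is `COC(=O)[c:5]1[cH:9][cH:7][cH:6]o1`, a furan ring of five atoms carrying a methyl ester group. Its ring runs from C5 through the ring oxygen to C6, on to C7 and C9, and back to C5. Written with localised double bonds, the ring has C5-C9 and C7-C6 as its double bonds, joined by the single bond C9-C7. The ester group stands on C5, which bears no hydrogen, while C6, on the other side of the ring oxygen, bears one hydrogen, as do C7 and C9. The heterodienophile is `C[N:4]=[O:8]`, nitrosomethane: N4 carries a methyl group and is double-bonded to the terminal oxygen O8. C5-N4 forms at the diene end with the ester group, and C6-O8 forms at the diene end with the hydrogen. Within the furan ring C9-C7 rises to a double bond, and C5-C9 and C7-C6 each drop to a single bond. N4-O8 drops to a single bond as well. The product `COC(=O)[C@:5]12[CH:9]=[CH:7][C@H:6]([O:8][N:4]1C)O2` is a bridged bicycle: the ring oxygen spans C5 and C6, and the two other links between these carbons are the alkene C9-C7 and the new chain of N4 and O8. C5 now bears the ester group, the ring oxygen, C9 and N4; C6 bears its hydrogen, the ring oxygen, C7 and O8; N4 keeps its methyl group. At the saddle point the reacting atoms form a ring of six atoms, and the shape is exo. On geometries from B3LYP-D3(BJ)/def2-SVP throughout: electronic energies in the gas phase, with barriers from the separated molecules. At B3LYP-D3(BJ)/def2-SVP this step's barrier is 20.7 kcal/mol, at ωB97M-V/def2-TZVP 23.3 kcal/mol: a move by +2.6 kcal/mol. Of its class 638 steps are computed alike: for them that move has a median of +5.2 kcal/mol, and eight of ten lie between +1.3 kcal/mol and +9.4 kcal/mol: this step lies inside that span. A next step of this class computed alike: its barrier at B3LYP-D3(BJ)/def2-SVP plus the class's median, give or take 4.2 kcal/mol, is what to expect at ωB97M-V/def2-TZVP: it held in eight of ten or more of these steps. For this step too the sum came within the allowance: 25.9 kcal/mol, 2.6 kcal/mol from its barrier at ωB97M-V/def2-TZVP.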